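The reactant `O=[C:8]1[CH2:9][C:7](=O)[CH2:4]1` is a four-membered carbon ring in which two carbonyl carbons, C7 and C8, alternate with two methylene carbons, C4 and C9. Each methylene carbon is therefore bonded to both carbonyl carbons, and each carbonyl carbon carries an oxygen outside the ring. The products are two molecules of `C=C=O`. To reach them, C9-C8 breaks and C4-C7 breaks. C9-C7 rises to a double bond, and C4-C8 rises to a double bond. The four reacting atoms are the ring atoms themselves, so the transition state is a ring of four atoms.

What would one expect from the structures alone? The forecaster reasoned that the product cumulenes are high in energy and that the fragmentation should therefore cost energy overall. It reasoned that the transition state should for that reason look like the products and so be late. The forecaster argued that cutting both ring bonds in strict synchrony should be disfavoured in a four-centre process. Since the two bonds are equivalent in the reactant, the forecaster held that only the direction of the path could single one out, and it guessed that C4-C7 would stretch ahead of C9-C8. It pictured the first bond as essentially gone at the saddle point, with the second expected to part afterwards, so that the path should run in two stages. The forecaster expected the cost of the products and the forbidden character of the process to add up to a high barrier.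

Two conventions are needed to follow the path. On energies, what follows is electronic energy at B3LYP-D3(BJ)/def2-SVP in the gas phase wherever nothing else is named, with each barrier counted from the minimum at the reactant end of the path. On the bonds, by bond order is meant the Wiberg bond order in the IAO basis.

The place to begin is the reactant end, where the thing to look at is whether the two ring bonds still stand alike. The calculation gives a point there: at 1% of the stretch of the path in which the bonds change the electronic energy at B3LYP-D3(BJ)/def2-SVP in the gas phase is 12.2 kcal/mol above the minimum at the reactant end of the path, with C9-C8 at 1.54 Å (bond order 0.93), C4-C7 at 1.66 Å (0.87).

Which of the two bonds goes on from this? On the sequence, the blind forecast that C4-C7 would change before C9-C8 along the path holds: along the path C4-C7 changes before C9-C8.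

The next matter is where the top of the profile stands relative to the bond changes. According to the calculation, the transition state lies at 58% of the stretch of the path in which the bonds change. On its position, the blind forecast that the transition state would be late does not hold: judged by how far the bond changes have come, the transition state is central.

The height of that top is the next quantity. The calculation gives a 43.1 kcal/mol barrier in electronic energy above the minimum at the reactant end of the path at B3LYP-D3(BJ)/def2-SVP in the gas phase. A single-point energy on the same geometries gives a 46.1 kcal/mol barrier in electronic energy above the minimum at the reactant end of the path at ωB97M-V/def2-TZVP//B3LYP-D3(BJ)/def2-SVP in the gas phase. On the height, the blind forecast of 52.0 kcal/mol for the barrier in electronic energy above the minimum at the reactant end of the path at B3LYP-D3(BJ)/def2-SVP in the gas phase came out 8.9 kcal/mol too high.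

Beyond the saddle point the question is what remains of each ring bond as the two fragments separate. Near the product end of the stretch the calculation finds that at 97% of the stretch of the path in which the bonds change the electronic energy at B3LYP-D3(BJ)/def2-SVP in the gas phase is 30.3 kcal/mol above the minimum at the reactant end of the path, with C9-C8 at 2.39 Å (bond order 0.11), C4-C7 at 2.96 Å (0.01).

There remains the overall form of the path. On that matter, the blind forecast that the path would run in two stages does not hold: the path runs in one stage.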